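Notes to self on the hydrogen shift in `[cH:7]1[cH:4][nH:9][cH:3][n:2]1`. The bond bookkeeping comes at the start: C7-H4 forms and C4-H4 breaks. That is the whole list of bonds made and broken; H4 moves from one ring carbon to the neighbouring ring carbon. With labels the step is `[cH:4]1[cH:7][n:2][cH:3][nH:9]1>>[CH2:7]1[N:2]=[CH:3][NH+:9]=[C-:4]1`.

Reading the reactant `[cH:4]1[cH:7][n:2][cH:3][nH:9]1`: a five-membered ring with two nitrogens. N9 carries a hydrogen, N2 does not. C4 is bonded to N9 and to C7, and C7 is bonded to N2. C3 is the carbon between the two nitrogens.

Reading the product `[CH2:7]1[N:2]=[CH:3][NH+:9]=[C-:4]1`: C7 now holds two hydrogens and is drawn with single bonds to both ring neighbours. C4 has no hydrogen left and is drawn with a formal negative charge. N9 keeps its hydrogen and is drawn with a formal positive charge. The drawn double bonds are now those of N9 with C4 and of N2 with C3.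

At the saddle point the reacting atoms C4, C7 and H4 form a three-membered ring, and some of the bonds that change lie outside that ring.

All geometries come from one optimisation level, B3LYP-D3(BJ)/def2-SVP: the saddle point and the minima on both sides. Every other level below is a single point on those structures.

Questions to keep open while going through the levels. How high is the barrier for moving H4 across? What does the product with its separated formal charges cost against the reactant? How much does each number depend on the level named with it?

Convention for what comes next: energies are given in electronic energy at B3LYP-D3(BJ)/def2-SVP in the gas phase, unless something else is named, and a barrier is counted from the minimum at the reactant end of the path.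

For the geometry's own level, the hydrogen shift has a barrier of 65.5 kcal/mol in electronic energy above the minimum at the reactant end of the path at B3LYP-D3(BJ)/def2-SVP in the gas phase. The product end of the path gives a reaction energy of 51.8 kcal/mol in electronic energy between the minima at the two ends of the path at B3LYP-D3(BJ)/def2-SVP in the gas phase.

Next, the same level with the dispersion term left out, where the shift of H4 has a barrier of 65.5 kcal/mol in electronic energy above the minimum at the reactant end of the path at B3LYP/def2-SVP//B3LYP-D3(BJ)/def2-SVP in the gas phase. On that term: at B3LYP-D3(BJ)/def2-SVP, in electronic energy, the D3(BJ) dispersion term moves the barrier, counted from the minimum at the reactant end of the path, by 0.0 kcal/mol, which counts as about the same. The product comes out with a reaction energy of 51.9 kcal/mol in electronic energy between the minima at the two ends of the path at B3LYP/def2-SVP//B3LYP-D3(BJ)/def2-SVP in the gas phase.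

Now the next level by name, for which the single points yield a barrier of 63.7 kcal/mol in electronic energy above the minimum at the reactant end of the path at M06-2X/def2-TZVP//B3LYP-D3(BJ)/def2-SVP in the gas phase. Against the geometry's own level, in electronic energy in the gas phase, the change from B3LYP-D3(BJ)/def2-SVP to M06-2X/def2-TZVP//B3LYP-D3(BJ)/def2-SVP lowers the barrier, counted from the minimum at the reactant end of the path, by 1.9 kcal/mol. The two minima here are separated by a reaction energy of 50.9 kcal/mol in electronic energy between the minima at the two ends of the path at M06-2X/def2-TZVP//B3LYP-D3(BJ)/def2-SVP in the gas phase.

Then the remaining level, where the product end has a reaction energy of 48.0 kcal/mol in electronic energy between the minima at the two ends of the path at ωB97M-V/def2-TZVP//B3LYP-D3(BJ)/def2-SVP in the gas phase. The saddle point there corresponds to a barrier of 61.7 kcal/mol in electronic energy above the minimum at the reactant end of the path at ωB97M-V/def2-TZVP//B3LYP-D3(BJ)/def2-SVP in the gas phase. Against the geometry's own level, in electronic energy in the gas phase, the change from B3LYP-D3(BJ)/def2-SVP to ωB97M-V/def2-TZVP//B3LYP-D3(BJ)/def2-SVP lowers the barrier, counted from the minimum at the reactant end of the path, by 3.8 kcal/mol.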